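`C=C/[CH:3]=[CH:9]\[CH:8]=[CH:2]/[CH2:6]C1CCC1>>C=C[CH2:3]/[CH:9]=[CH:8]\[CH:2]=[CH:6]\C1CCC1`

`C=C/[CH:3]=[CH:9]\[CH:8]=[CH:2]/[CH2:6]COC(C)=O>>C=C[CH2:3]/[CH:9]=[CH:8]\[CH:2]=[CH:6]\COC(C)=O`

The pair shown is made of two reactions of a single class: each time, from left to right as drawn, a [1,5]-sigmatropic hydrogen shift.

The two reactions differ at one position, the group on C6: the cyclobutyl member carries a cyclobutyl ring there, the acetoxymethyl member an acetoxymethyl group. On the left-hand side of each stands an open carbon chain with three double bonds, a vinyl end attached to C3 and, at the other end of the chain, a saturated C6 that bears H6 and the varied group. On the right-hand side stands an isomer of that chain, also with three double bonds: here C3 is the saturated carbon, bearing the former H6 and the vinyl end, and C6 is a doubly bonded carbon. In both reactions the H6-C3 bond forms and the H6-C6 bond breaks. C6-C2 rises to a double bond, and C8-C9 rises to a double bond. C2-C8 drops to a single bond, and C9-C3 drops to a single bond. The varied group sits directly on C6 on both sides, so it stands on an atom whose bonds change. The cyclobutyl ring is attached through one ring carbon, the acetoxymethyl group through its methylene carbon, which bears the ester oxygen.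

A reaction energy is, for both members, the difference between the reactant and the product, each at its lowest located minimum, left-hand side subtracted from right-hand side; gas phase and electronic energy are common to the four reaction energies; lower means further towards the negative; at 1.0 kcal/mol or less apart, two reaction energies are too close to call; reactants and products keep the structures optimised at B3LYP-D3(BJ)/def2-SVP, at whichever level their energy is computed.

The cyclobutyl member's reaction energy at M06-2X/def2-TZVP amounts to 3.2 kcal/mol, the acetoxymethyl member's to 5.5 kcal/mol; the difference comes to 2.3 kcal/mol, and the lower value belongs to the cyclobutyl member.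

The cyclobutyl member has a reaction energy of 2.6 kcal/mol at ωB97M-V/def2-TZVP, the acetoxymethyl member one of 4.7 kcal/mol; the difference comes to 2.1 kcal/mol, and the lower value belongs to the cyclobutyl member.

The acetoxymethyl member's reaction energy less the cyclobutyl member's equals the energy of an exchange on paper, in which the acetoxymethyl member's reaction runs forwards and the cyclobutyl member's backwards.

The cyclobutyl member's reaction energy shifts by -0.6 kcal/mol between M06-2X/def2-TZVP and ωB97M-V/def2-TZVP; the acetoxymethyl member's shifts by -0.8 kcal/mol; the difference was +2.3 kcal/mol and becomes +2.1 kcal/mol: a change of 0.2 kcal/mol.

In this class, where 243 pairs of 139 reactions are counted, a reaction energy shifts by 0.6 kcal/mol in the median, a difference by 0.2 kcal/mol (sizes only); eight in ten differences change by 0.6 kcal/mol at most; a lower member is named at M06-2X/def2-TZVP in 125 pairs; at ωB97M-V/def2-TZVP that member stays lower in 118, gives way in none, and the call is too close in 7; this pair is one of the pairs counted for the class.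

If a pair is a new one of this class, take the difference at ωB97M-V/def2-TZVP to be its value at M06-2X/def2-TZVP: within 0.6 kcal/mol of that value eight times out of ten; in 118 of the 125 ranked pairs the lower member stays the same; a difference changes by 0.2 kcal/mol in the median, a reaction energy on its own shifts by 0.6 kcal/mol: at least twice as much; agreement between the two settings is counted; the accuracy of either level is a separate matter.

The rule, applied to this pair, misses by 0.2 kcal/mol, within the 0.6 kcal/mol allowed; and the cyclobutyl member keeps the lower reaction energy from M06-2X/def2-TZVP to ωB97M-V/def2-TZVP.

How often such an estimate holds was counted on some computed cases of the class; for further cases it may hold less often.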